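Read the drawing before believing anything about it. In `C[C@H:2]1[CH:9]=[C:4](c2ccc(C#N)cc2)[CH2:7][S:3]1(=O)=O`, S3 carries two oxygens and is bonded to C2 and C7. C2 bears a methyl group and is bonded to C9. C7 is an unsubstituted methylene and is bonded to C4. C4 carries a phenyl ring with a cyano group in the para position, and a double bond joins it to C9. The ring as drawn has five members.

The step as drawn runs `C[C@H:2]1[CH:9]=[C:4](c2ccc(C#N)cc2)[CH2:7][S:3]1(=O)=O>>C/[CH:2]=[CH:9]/[C:4](c1ccc(C#N)cc1)=[CH2:7].O=[S:3]=O`. As drawn, from left to right, this step is a cheletropic loss of sulfur dioxide from a 3-sulfolene to a diene. C2-S3 and C7-S3 break, and S3 leaves with both its oxygens as `O=S=O`. The carbon chain stays behind as the diene `[CH2:7]=[C:4](/[CH:9]=[CH:2]/C)c1ccc(C#N)cc1`. C2-C9 rises to a double bond, C4-C7 rises to a double bond and C9-C4 drops to a single bond.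

The forecaster expected both carbon-sulfur bonds to break through one transition state and the path to run in one stage. The forecaster reasoned, mistakenly, that the methyl group would stabilise the electron density developing at C2; methyl is a donor and stabilises an electron-poor carbon instead. It thought, also mistakenly, that the aryl group on C4 would add its conjugation only once C7-S3 was breaking; that group is already conjugated with the C9-C4 double bond in the reactant. The forecaster concluded that C2-S3 would change before C7-S3. The forecaster argued that two carbon-sulfur sigma bonds would be traded for one additional pi bond, and it concluded that the step should be uphill in electronic energy. It judged that the transition state would then be central. It expected the aryl and methyl groups to lower the energy of the diene, and it reasoned that this would pull the barrier down somewhat.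

All of that still has to be checked. The level is B3LYP-D3(BJ)/def2-SVP in the gas phase and the energies are given in electronic energy, unless something else is named; a barrier is counted from the minimum at the reactant end of the path. Bond orders are Wiberg bond orders in the IAO basis.

How long are C2-S3 and C7-S3 at the foot of the climb? 2% into the stretch of the path in which the bonds change, the electronic energy at B3LYP-D3(BJ)/def2-SVP in the gas phase stands at 6.4 kcal/mol above the minimum at the reactant end of the path; C2-S3 is 1.91 Å long (bond order 0.67), C7-S3 is 1.85 Å long (0.72).

Where does the transition state lie? The transition state lies at 56% of the stretch of the path in which the bonds change. The blind forecast that the transition state would be central holds: judged by how far the bond changes have come, the transition state is central.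

How high is it? The calculation gives a barrier of 19.0 kcal/mol in electronic energy above the minimum at the reactant end of the path at B3LYP-D3(BJ)/def2-SVP in the gas phase. Beside that value stands a barrier of 32.1 kcal/mol in electronic energy above the minimum at the reactant end of the path at ωB97M-V/def2-TZVP//B3LYP-D3(BJ)/def2-SVP in the gas phase. On the height, the blind forecast of 30.0 kcal/mol for the barrier in electronic energy above the minimum at the reactant end of the path at B3LYP-D3(BJ)/def2-SVP in the gas phase was 11.0 kcal/mol too high.

Is either of C2-S3 and C7-S3 further along at the saddle point? At the transition state, C2-S3 is further along than C7-S3. C2-S3 is half changed at 47% of the stretch of the path in which the bonds change, and C7-S3 is half changed at 62% of that stretch. The blind forecast that C2-S3 would change before C7-S3 along the path has the numbers leaning in its favour: they put C2-S3 ahead, though not by enough on every measure for a firm call. The path as a whole: the forecast that the path would run in one stage holds: along the path the bonds change in one stage.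

And beyond the transition state, how much is left of C2-S3 and C7-S3? 76% into the stretch of the path in which the bonds change, the electronic energy at B3LYP-D3(BJ)/def2-SVP in the gas phase stands at 15.1 kcal/mol above the minimum at the reactant end of the path; C2-S3 is 2.69 Å long (bond order 0.10), C7-S3 is 2.41 Å long (0.22). At 76% of that stretch the path is not yet at its end: the energy there lies 13.5 kcal/mol above the minimum at the product end of the path. Next comes a reaction energy in electronic energy between the minima at the two ends of the path at B3LYP-D3(BJ)/def2-SVP in the gas phase that comes to 1.6 kcal/mol. With the geometries unchanged, a better level, ωB97M-V/def2-TZVP, gives this step a reaction energy of +13.1 kcal/mol.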